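`[H]/N=C1/C(C)(C)[CH2:3][O:2]1`

My first look goes where the forecaster looked: at C3. The forecaster reasoned that everything in this step would hang on that one ring carbon. I start from `[H]/N=C1/C(C)(C)[CH2:3][O:2]1`. It is a ring of four atoms. C3 carries two hydrogens, H3a and H3b. On one side of C3 sits the ring oxygen O2. On the other side sits the carbon with the two methyl groups. The imine carbon closes the ring.

What has to happen? C3-H3a breaks. C3-H3b breaks. H3a-H3b forms. Dihydrogen leaves, and what stays is `[H]/N=C1/C(C)(C)[C-:3]=[O+:2]1`, drawn with a negative formal charge on C3 and a positive one on O2. In the drawing C3-O2 rises to a double bond. The three reacting atoms make a ring of three at the transition state. I commit to that and move on.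

Now the forecaster's argument on the cost. The forecaster reasoned that two strong bonds from carbon to hydrogen would be traded for one bond between the hydrogens and a carbon short of electrons. It thought that the lone pair on O2 should help the emerging divalent carbon. It expected the dimethyl carbon to help only weakly. It expected the imine and the small ring to do little against the cost. The forecaster concluded that the barrier should be very costly to cross.

Next, the forecaster's argument on geometry. The forecaster assumed that the saddle point should look like the products. It expected the two departing hydrogens to be already close to bonding distance. It pictured one hydrogen as further gone than the other, and it guessed that C3-H3a would be the elongated one. The forecaster concluded that the transition state would be late.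

So much for expectation. I turn to the geometry of the calculation. How do the three distances stand at the start? The calculation gives C3-H3a measuring 1.10 Å at the reactant end of the path and C3-H3b measuring 1.10 Å. At the saddle point it gives lengths of 0.94 Å for H3a-H3b and 1.85 Å for C3-H3a and 1.27 Å for C3-H3b at the transition state. I set the two bonds from carbon side by side: C3-H3b at the transition state, 1.27 Å, is shorter than C3-H3a, 1.85 Å. For reference, the calculation gives H3a-H3b measuring 0.76 Å at the product end of the path. The saddle point has a single imaginary frequency of 893i cm-1. Which stretch carries that mode? Of the stretching of the three forming and breaking bonds in the imaginary mode, C3-H3a makes up 44%.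

How far have the bonds changed? I need a convention here: the charges are IAO charges and the bond orders are of Wiberg's kind, in the IAO basis, at B3LYP-D3(BJ)/def2-SVP. The calculation gives a C3-H3a bond order of 0.50 at the transition state and a C3-H3b bond order of 0.55. For the new bond it gives an H3a-H3b bond order of 0.40. For the bond to oxygen it gives a C3-O2 bond order of 1.13. On the average, the three forming and breaking bonds have made 44% of their change in bond order on average. As for the course of the path, along the path the bonds change in one stage.

The charges on the hydrogens come next. The calculation starts from H3a with a charge of 0.13 e at the reactant end of the path and H3b with a charge of 0.13 e. At the saddle point it gives H3a with a charge of -0.05 e at the transition state and H3b with a charge of 0.15 e.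

Now the energy. The convention once: barriers are counted from the minimum at the reactant end of the path; unless something else is named they are given in electronic energy, in the gas phase, at ωB97M-V/def2-TZVP//B3LYP-D3(BJ)/def2-SVP. The calculation gives a barrier of 98.6 kcal/mol in electronic energy above the minimum at the reactant end of the path at ωB97M-V/def2-TZVP//B3LYP-D3(BJ)/def2-SVP in the gas phase. For the whole step it gives a reaction energy of 81.4 kcal/mol in electronic energy between the minima at the two ends of the path at ωB97M-V/def2-TZVP//B3LYP-D3(BJ)/def2-SVP in the gas phase.

I go through the guesses one at a time. On the height: the blind forecast of 88.0 kcal/mol for the barrier in electronic energy above the minimum at the reactant end of the path at ωB97M-V/def2-TZVP//B3LYP-D3(BJ)/def2-SVP in the gas phase came out 10.6 kcal/mol too low. On the new bond: the blind forecast of 0.93 Å for H3a-H3b at the transition state came out 0.01 Å too short, which counts as a hit. On the stretched bond from carbon: the forecast of 1.50 Å for C3-H3a came out 0.35 Å too short. On the place of the saddle point: the blind forecast that the transition state would be late does not hold: the saddle point is central.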